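What does this step do to the ring, bond by bond?

Let us start with the groups on and next to the reacting atoms in the drawing: `C[Si](C)(C)[C:6]1=[CH:4][CH2:3][C:2](=O)[O:8][C@@H:7]1C>>C[Si](C)(C)/[C:6](=[CH:7]/C)[CH:4]=[CH2:3].O=[C:2]=[O:8]`. A trimethylsilyl group sits on C6, which is bonded to C7, and C7 carries a methyl group and one hydrogen. C3 is a methylene group between C4 and the carbonyl carbon C2.

The step drawn here, read from left to right, is a retro-hetero-Diels-Alder loss of carbon dioxide from a 3,6-dihydro-2-pyranone to a diene.

The molecule on the left is a single six-membered ring that holds one ester group. Inside it, O8 links C2 to C7, and C4 and C6 share the one carbon-carbon double bond. Two molecules stand on the right. One is the open-chain silyl diene `[CH2:3]=[CH:4]/[C:6](=[CH:7]\C)[Si](C)(C)C`; the other is carbon dioxide, `O=[C:2]=[O:8]`, made of C2 and its two oxygens. C3-C2 breaks, and C7-O8 breaks. No pair of atoms on the right is bonded that was unbonded on the left. C3-C4 rises to a double bond, C6-C7 rises to a double bond, and C4-C6 drops to a single bond. O8-C2 rises to a double bond as well. C7 is a stereocentre in the ring; in the diene it is a doubly bonded carbon, drawn with its methyl group trans to the silyl group.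

The comparison is of electronic energies in the gas phase; reaction energies are differences between the separate, relaxed molecules of the two sides; the two levels differ in how the energy is computed, not in the structures: the geometries are those of B3LYP-D3(BJ)/def2-SVP.

This step's reaction energy reads 2.9 kcal/mol at B3LYP/def2-SVP and 8.0 kcal/mol at B3LYP-D3(BJ)/def2-SVP, a shift of +5.1 kcal/mol.

Within the class, over 492 counted steps, the shift has a median of +4.3 kcal/mol, eight of ten from +3.6 kcal/mol to +5.9 kcal/mol; this step is among those counted and lies inside that span.

For a further step in this class, the class's rule gives that step's reaction energy at B3LYP-D3(BJ)/def2-SVP as the one at B3LYP/def2-SVP plus 4.3 kcal/mol, give or take 1.6 kcal/mol, that span's farthest reach from its median; it is the shift's spread that the margin measures: how near either level comes to the true value is another matter.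

This step by the rule: 2.9 kcal/mol plus 4.3 kcal/mol comes to 7.2 kcal/mol; the calculation at B3LYP-D3(BJ)/def2-SVP has 8.0 kcal/mol, a gap of 0.8 kcal/mol, inside the margin.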